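All four paths start from the same two molecules: the diene `F[C:8]([CH:7]=[CH2:5])=[CH2:1]`, with fluorine on C8, and the aromatic aldehyde `N#Cc1cccc([CH:4]=[O:2])c1`, with its carbonyl atoms C4 and O2. Two bonds form on every path, and the fork lies in which end of the diene meets which carbonyl atom.

The two meta paths are drawn as `F[C:8]([CH:7]=[CH2:5])=[CH2:1].N#Cc1cccc([CH:4]=[O:2])c1>>N#Cc1cccc([C@@H:4]2[CH2:1][C:8](F)=[CH:7][CH2:5][O:2]2)c1`: C1-C4 forms and C5-O2 forms. In that product C1 links C4 to the fluorine-bearing C8, and C5 is bonded to O2.

The two para paths are drawn as `F[C:8]([CH:7]=[CH2:5])=[CH2:1].N#Cc1cccc([CH:4]=[O:2])c1>>N#Cc1cccc([C@H:4]2[CH2:5][CH:7]=[C:8](F)[CH2:1][O:2]2)c1`: C5-C4 forms and C1-O2 forms. Here C1 links O2 to C8, and C5 is bonded to C4.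

Either way the drawn product has a six-membered ring containing O2. C8-C7 rises to a double bond. C1-C8 drops to a single bond, C7-C5 drops to a single bond, and C4-O2 drops to a single bond.

Each pair then divides by name into exo and endo, with the same bonds forming in both members. The reacting atoms form a ring of six atoms at all four transition states.

Open questions for later me: how far have the new bonds come at each transition state? How high is each barrier? What separates the two meta paths, and what separates them from the para paths? How do the reaction energies compare?

Bond progress needs a yardstick: the bond orders are of Wiberg's kind, in the IAO basis, at B3LYP-D3(BJ)/def2-SVP. Taking exo meta to begin with, C1-C4 has made 46% of its change in bond order at the transition state of the exo meta path, and C5-O2 has made 40% of its change in bond order. Then exo para: C5-C4 has made 45% of its change in bond order at the transition state of the exo para path, and C1-O2 has made 43% of its change in bond order. Then endo para: C5-C4 has made 46% of its change in bond order at the transition state of the endo para path, and C1-O2 has made 42% of its change in bond order. Then endo meta: C1-C4 has made 47% of its change in bond order at the transition state of the endo meta path, and C5-O2 has made 40% of its change in bond order.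

Now the energies, with one convention for all of them: unless the sentence names something else, read every energy as electronic energy at ωB97M-V/def2-TZVP on geometries from B3LYP-D3(BJ)/def2-SVP in the gas phase and every barrier as measured from the separated molecules. In the calculation, in rising order of the barrier in electronic energy above the separated molecules at ωB97M-V/def2-TZVP//B3LYP-D3(BJ)/def2-SVP in the gas phase: the endo meta path, 22.8 kcal/mol; the exo meta path, 25.1 kcal/mol; the endo para path, 28.0 kcal/mol; the exo para path, 29.7 kcal/mol.

Within the meta pair, the endo meta path is favoured over the exo meta path, of the paths computed: the barrier in electronic energy above the separated molecules at ωB97M-V/def2-TZVP//B3LYP-D3(BJ)/def2-SVP in the gas phase of the exo meta path lies 2.3 kcal/mol above that of the endo meta path. Turning to the para pair, the barrier in electronic energy above the separated molecules at ωB97M-V/def2-TZVP//B3LYP-D3(BJ)/def2-SVP in the gas phase of the endo para path lies 5.2 kcal/mol above that of the endo meta path, and the barrier in electronic energy above the separated molecules at ωB97M-V/def2-TZVP//B3LYP-D3(BJ)/def2-SVP in the gas phase of the exo para path lies 6.9 kcal/mol above that of the endo meta path.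

A second set of barriers sits beside these, and the calculation has a barrier of 20.1 kcal/mol in electronic energy above the separated molecules at B3LYP-D3(BJ)/def2-SVP in the gas phase on the exo meta path and a barrier of 24.1 kcal/mol in electronic energy above the separated molecules at B3LYP-D3(BJ)/def2-SVP in the gas phase on the exo para path. With them stand a barrier of 22.5 kcal/mol in electronic energy above the separated molecules at B3LYP-D3(BJ)/def2-SVP in the gas phase on the endo para path and a barrier of 18.0 kcal/mol in electronic energy above the separated molecules at B3LYP-D3(BJ)/def2-SVP in the gas phase on the endo meta path.

Where do the saddle points lie along the paths? Computed, the transition state is central in all four paths.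

How evenly do the two new bonds develop? The optimised structures have a synchronicity of 0.93 at the transition state of the exo meta path and a synchronicity of 0.98 at the transition state of the exo para path. Alongside them come a synchronicity of 0.96 at the transition state of the endo para path and a synchronicity of 0.92 at the transition state of the endo meta path. For one path the comparison of the two bonds comes out plainly: at the transition state of the exo para path, C5-C4 and C1-O2 are about equally far along.

Over to the products, with all four computed: in rising order of the reaction energy in electronic energy between the separate, relaxed molecules of the two sides at ωB97M-V/def2-TZVP//B3LYP-D3(BJ)/def2-SVP in the gas phase: the endo meta path, -25.1 kcal/mol, and the exo meta path, -25.1 kcal/mol, about the same; the endo para path, -24.0 kcal/mol, and the exo para path, -24.0 kcal/mol, about the same.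

Does the reaction energy go along with the barrier here?

Among the four paths, in every pair that differs in both, the lower barrier in electronic energy above the separated molecules at ωB97M-V/def2-TZVP//B3LYP-D3(BJ)/def2-SVP in the gas phase goes with the lower reaction energy between the separate, relaxed molecules of the two sides; in two further pairs the barrier differs though the reaction energy does not.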